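`C/[N+:2]([O-:1])=[CH:9]/c1ccc(F)cc1.CC(=O)[C:4]#[CH:5]`

Let us draw the ring on the board before anything else. The reacting atoms at the transition state form a ring of five: O1, N2, C9, C5, C4. Three of them come from `C/[N+:2]([O-:1])=[CH:9]/c1ccc(F)cc1`, where O1 carries the formal negative charge, N2 the formal positive charge and a methyl group, and C9 bears a hydrogen and the fluorophenyl ring. The other two come from `CC(=O)[C:4]#[CH:5]`, where C5 is the end of the alkyne that carries the hydrogen and C4 is the carbon bonded to the acetyl group. The product we are heading for is `CC(=O)[C:4]1=[CH:5][C@@H:9](c2ccc(F)cc2)[N:2](C)[O:1]1`.

Now we mark the bonds. C9-C5 forms, and O1-C4 forms, and these two new bonds close the ring. C9-N2 drops to a single bond. C5-C4, drawn as a triple bond at the start, is a double bond in the product. In the product C9 has four different neighbours, and the acetyl group sits on the ring carbon next to O1.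

So we have our questions on the board. Where on the path does the transition state lie? How high is it? And do the carbon-carbon bond and the carbon-oxygen bond change together, or one after the other?

We need conventions for what comes next. For the bonds, charges are IAO charges and bond orders are Wiberg bond orders in the IAO basis. For the energies, the level is B3LYP-D3(BJ)/def2-SVP in the gas phase and the energies are given in electronic energy, unless something else is named; a barrier is counted from the complex of the two partners.

We start at the reactant end and look at the two gaps that have to close, the one between C9 and C5 and the one between O1 and C4. In the calculation, 2% into the stretch of the path in which the bonds change, the electronic energy at B3LYP-D3(BJ)/def2-SVP in the gas phase stands at 7.8 kcal/mol above the complex of the two partners; C9-C5 is 2.61 Å long (bond order 0.06), O1-C4 is 2.56 Å long (0.05).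

Next we ask for the top of the path. On the position, the transition state comes at 40% of the stretch of the path in which the bonds change. The climb to it comes out as a 17.7 kcal/mol barrier in electronic energy above the complex of the two partners at B3LYP-D3(BJ)/def2-SVP in the gas phase. On the same geometries, the second level gives a 20.1 kcal/mol barrier in electronic energy above the complex of the two partners at ωB97M-V/def2-TZVP//B3LYP-D3(BJ)/def2-SVP in the gas phase.

We step past the top toward the product and look again at the same two contacts, with their lengths and bond orders side by side. At this place, 49% into the stretch of the path in which the bonds change, the electronic energy at B3LYP-D3(BJ)/def2-SVP in the gas phase stands at 16.2 kcal/mol above the complex of the two partners; C9-C5 is 1.91 Å long (bond order 0.58), O1-C4 is 2.14 Å long (0.36).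

That leaves the question of sequence for the two new bonds, which we left open when we drew the ring. We have two distances and two bond orders at each place we stopped, and we let everyone at the board read them for themselves. For the path as a whole the computed bond orders settle the matter: along the path C9-C5 changes before O1-C4.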